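`N#Cc1ccc([C:5]#[N+:1][CH2-:4])cc1.Fc1cc(F)cc([C:8]#[N:7])c1`

What does swapping the 3,5-difluorophenyl group on C8 for an oxazol-2-yl group do to this ring closure?

Let us begin with that one change, and with what stays put. Both reactions use the same partner, `[CH2-:4][N+:1]#[C:5]c1ccc(C#N)cc1`, with its methylene end C4 joined to N1 and N1 joined to C5. The other partner is `N#Cc1cc(F)cc(F)c1` in one reaction and `N#Cc1ncco1` in the other. Here is the first reaction as drawn, with the reacting atoms labelled: `N#Cc1ccc([C:5]#[N+:1][CH2-:4])cc1.Fc1cc(F)cc([C:8]#[N:7])c1>>N#Cc1ccc([C:5]2=[N:1][CH2:4][N:7]=[C:8]2c2cc(F)cc(F)c2)cc1`. Two bonds form, C5-C8 and C4-N7, and the chain C5, N1, C4, N7, C8 closes into a ring of five atoms. The second reaction has the same labels. The varied group stands directly on C8, an atom that gains a bond, while N7 lies one atom further from that group.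

That leaves several questions open. What happens to the barrier? Does the new bond at C8 look different at the transition state? What about the new bond at N7? And where does each reaction end?

Take the barrier to begin with. Energies are given in electronic energy at ωB97M-V/def2-TZVP//B3LYP-D3(BJ)/def2-SVP in the gas phase and a barrier is counted from the separated molecules, unless something else is named. On that footing, from the 3,5-difluorophenyl member to the oxazol-2-yl member the barrier in electronic energy above the separated molecules at ωB97M-V/def2-TZVP//B3LYP-D3(BJ)/def2-SVP in the gas phase goes down by 2.0 kcal/mol, from 5.8 kcal/mol to 3.8 kcal/mol.

Now look inside each transition state. Before we do, one definition: by bond order is meant the Wiberg bond order in the IAO basis, by charge the IAO charge, at B3LYP-D3(BJ)/def2-SVP. As for its place on the path, the transition state is early in both members.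

Start at C8, where the group sits. The 3,5-difluorophenyl member shows lengths of 2.25 Å for C5-C8 and 2.35 Å for C4-N7 at the transition state of the 3,5-difluorophenyl member, and the oxazol-2-yl member shows lengths of 2.22 Å for C5-C8 and 2.41 Å for C4-N7 at the transition state of the oxazol-2-yl member. Comparing the two members atom by atom, the two members are about the same in the C5-C8 distance, the charge on C5, the charge on C4 and the charge on C8, all at the transition state.

Now move to the other new bond, at the nitrogen end of the nitrile. Here, C4-N7 at the transition state of the 3,5-difluorophenyl member, 2.35 Å, is shorter than that bond at the transition state of the oxazol-2-yl member, 2.41 Å. The calculation also places -0.29 e on N7 at the transition state of the 3,5-difluorophenyl member, beside -0.27 e on N7 at the transition state of the oxazol-2-yl member. How evenly do the two bonds form? For one member the calculation has a clear answer: C5-C8 and C4-N7 are about equally far along at the transition state of the 3,5-difluorophenyl member.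

Where does the step end? Compare the two finished rings: the reaction energy in electronic energy between the separate, relaxed molecules of the two sides at ωB97M-V/def2-TZVP//B3LYP-D3(BJ)/def2-SVP in the gas phase for the oxazol-2-yl member, -68.6 kcal/mol, is lower than that for the 3,5-difluorophenyl member, -65.8 kcal/mol.

A last look at the barrier, now from the geometry optimisation itself: the barrier in electronic energy above the separated molecules at B3LYP-D3(BJ)/def2-SVP in the gas phase for the oxazol-2-yl member, 1.5 kcal/mol, is lower than that for the 3,5-difluorophenyl member, 3.1 kcal/mol.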